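A: Begin with what the forecaster could see. It had the drawn structures, the list of bonds that change, the level and the medium. It had no length, no bond order and no energy from the calculation.

B: And the structures themselves?

A: The reactant is `C[CH:2]([C:8](O)=[O:4])[CH:1](N)[OH:7]`. C2 carries a methyl group, the acid carbon C8 and the carbon C1. C1 carries an amino group and the hydroxyl oxygen O7, which bears H7. O4 is the doubly bonded oxygen on C8.

B: What becomes of it?

A: Two molecules, `C[CH:2]=[C:8](O)[OH:4]` and `N[CH:1]=[O:7]`. O4-H7 forms. H7-O7 breaks, and C2-C1 breaks. In the drawn products C1-O7 rises to a double bond, C8-C2 rises to a double bond, and C8-O4 drops to a single bond.

B: So the reacting atoms are H7, O7, C1, C2, C8 and O4.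

A: Yes, and at the transition state they form a ring of six atoms.

B: How did the forecaster reach a barrier?

A: The forecaster reasoned from related fragmentations of hydroxy carbonyl compounds through rings of this size. It expected the amino group on C1 to lend its lone pair to the growing carbonyl and thereby to bring the barrier down. The forecaster thought that the acid oxygen would accept a proton less readily than a ketone oxygen would. It also expected the product with two hydroxyl groups on one alkene carbon to be costly. The forecaster judged that these last two points would push the barrier back up.

B: And the look of the transition state?

A: The forecaster assumed an energetically costly step, so it expected a transition state resembling the products. It reasoned that the proton would be well toward O4 at the saddle point, so H7-O7 should be stretched beyond the middle of the transfer. The forecaster pictured an alkoxide expelling an enolate, with C2-C1 expected to be strongly stretched. It concluded that the transition state would be late.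

B: Then whose numbers are we about to hear?

The saddle point and the energies are the RGD1 data set's: electronic energies at B3LYP-D3/TZVP in the gas phase, each side as the set optimised it, each molecule on its own. The set assigned the saddle point to this reaction with a trained classifier and reports no path followed from it at a DFT level. Bond orders (Wiberg, IAO basis) and IAO charges are ours, at B3LYP-D3(BJ)/def2-SVP on the set's geometries.

B: Take the proton between the two oxygens.

A: The optimised saddle point has H7-O7 at 1.12 Å at the transition state, beside O4-H7 at 1.32 Å. On the oxygen-hydrogen bond that breaks: the forecast of 1.35 Å for H7-O7 came out 0.23 Å too long.

B: How do the two distances to H7 compare?

A: O4-H7 at the transition state, 1.32 Å, is longer than H7-O7, 1.12 Å.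

B: Now the carbon-carbon bond.

A: In the same structure we find C2-C1 at 2.39 Å at the transition state. The forecast of 2.15 Å for C2-C1 came out 0.24 Å too short.

B: Do the bond orders speak to the same bonds?

A: They do: the bond order of C2-C1 at the transition state, 0.28, is smaller than that of H7-O7, 0.53. The new bond appears as O4-H7 with a bond order of 0.33 at the transition state.

B: And the three bonds of the ring that only change their order?

A: The analysis shows C1-O7 with a bond order of 1.30, C8-C2 with a bond order of 1.39 and C8-O4 with a bond order of 1.33.

B: How high is the saddle point?

A: The energies come next, beginning with a reaction energy that comes to 24.0 kcal/mol. For the back reaction the data set has a reverse barrier of 6.2 kcal/mol above the separate products. In the forward direction the calculation gives a barrier above the reactant that comes to 30.2 kcal/mol. As to that height, the blind forecast of 34.0 kcal/mol for the barrier came out 3.8 kcal/mol too high.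

B: What share of its change has each bond made at the saddle point?

A: For the two bonds to H7: O4-H7 stands at 35% of its change in bond order at the transition state, and H7-O7 stands at 35% of its change in bond order. C2-C1 stands at 70% of its change in bond order.

B: Which makes the comparison between cleavage and transfer what?

A: At the transition state, H7-O7 is less advanced than C2-C1.

B: Is there one figure for how evenly the bonds change?

A: The analysis yields a synchronicity of 0.76 at the transition state.

B: And the average over the three?

A: On average the three forming and breaking bonds stand at 47% of their change in bond order at the transition state.

B: Where does this place the saddle point between the two sides?

A: The blind forecast that the transition state would be late does not hold: the saddle point is central.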